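Take the drawing first and grant nothing beyond it: `C[N+:7](=[CH2:2])[N-:9]C(=O)C(F)(F)F.CC[C:5](C)=[CH2:8]>>CC[C@:5]1(C)[CH2:2][N:7](C)[N:9](C(=O)C(F)(F)F)[CH2:8]1`. C2 is a bare methylene end on N7, and N7, formally positive, also carries a methyl group. Next to it stands N9, formally negative, with the trifluoroacetyl group on it. On the alkene, C8 is a methylene end, while C5 carries a methyl group and an ethyl group.

Which bonds have to change? C2-C5 forms and N9-C8 forms. C2-N7 drops to a single bond, and C5-C8 drops to a single bond. The product `CC[C@:5]1(C)[CH2:2][N:7](C)[N:9](C(=O)C(F)(F)F)[CH2:8]1` has a five-membered ring, made of C5, C2, N7, N9 and C8.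

The step drawn here, read from left to right, is a 1,3-dipolar cycloaddition of an azomethine imine to an alkene.

The saddle point of this step has the endo shape. It and the minima on both sides were optimised at B3LYP-D3(BJ)/def2-SVP, and every other level below is a single point on those geometries. Two things remain open. How high is the barrier? And how much does that number depend on the level?

The setting, unless another is named: electronic energy, B3LYP-D3(BJ)/def2-SVP, the gas phase, with a barrier measured from the separated molecules.

What does the step cost at the level of the geometries? The calculation gives a barrier that comes to 8.2 kcal/mol in electronic energy above the separated molecules at B3LYP-D3(BJ)/def2-SVP in the gas phase. What separates the two ends of the step? Here the answer is a -42.4 kcal/mol reaction energy in electronic energy between the separate, relaxed molecules of the two sides at B3LYP-D3(BJ)/def2-SVP in the gas phase.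

Now keep the basis set and exchange the functional. The barrier in that case is a barrier that comes to 7.6 kcal/mol in electronic energy above the separated molecules at PBE0-D3(BJ)/def2-SVP//B3LYP-D3(BJ)/def2-SVP in the gas phase. The same single points yield a -51.2 kcal/mol reaction energy in electronic energy between the separate, relaxed molecules of the two sides at PBE0-D3(BJ)/def2-SVP//B3LYP-D3(BJ)/def2-SVP in the gas phase. How far does this stand from the opening figure? From B3LYP-D3(BJ)/def2-SVP to PBE0-D3(BJ)/def2-SVP//B3LYP-D3(BJ)/def2-SVP the barrier, counted from the separated molecules, moves by 0.6 kcal/mol: the two values count as about the same; both barriers are in electronic energy in the gas phase.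

What of a different basis set, at B3LYP/6-31G(d)? The calculation finds a barrier that comes to 17.8 kcal/mol in electronic energy above the separated molecules at B3LYP/6-31G(d)//B3LYP-D3(BJ)/def2-SVP in the gas phase. The two ends of the step then stand at a -32.4 kcal/mol reaction energy in electronic energy between the separate, relaxed molecules of the two sides at B3LYP/6-31G(d)//B3LYP-D3(BJ)/def2-SVP in the gas phase. And the distance from the opening figure? From B3LYP-D3(BJ)/def2-SVP to B3LYP/6-31G(d)//B3LYP-D3(BJ)/def2-SVP the barrier, counted from the separated molecules, rises by 9.6 kcal/mol; both barriers are in electronic energy in the gas phase.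

One level remains, and it differs in both functional and basis set. It returns a barrier that comes to 15.4 kcal/mol in electronic energy above the separated molecules at ωB97X-D/def2-TZVP//B3LYP-D3(BJ)/def2-SVP in the gas phase. For the whole step it yields a -43.0 kcal/mol reaction energy in electronic energy between the separate, relaxed molecules of the two sides at ωB97X-D/def2-TZVP//B3LYP-D3(BJ)/def2-SVP in the gas phase. The last thing to ask is the distance from the opening figure. From B3LYP-D3(BJ)/def2-SVP to ωB97X-D/def2-TZVP//B3LYP-D3(BJ)/def2-SVP the barrier, counted from the separated molecules, rises by 7.2 kcal/mol; both barriers are in electronic energy in the gas phase.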